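`c1ccc(-[c:1]2[n:9][n:6][n:2](-c3ccoc3)[n:4]2)cc1`

The bonds to account for are C1-N9 and N2-N6, which have to break, in this reaction: `c1ccc(-[c:1]2[n:9][n:6][n:2](-c3ccoc3)[n:4]2)cc1>>c1ccc([C:1]#[N+:4][N-:2]c2ccoc2)cc1.[N:9]#[N:6]`. The step drawn here, read from left to right, is a loss of dinitrogen from a 2,5-disubstituted tetrazole to a nitrile imine.

The reactant is a ring of five atoms, one carbon and four nitrogens, drawn with no formal charge. Going round it from the carbon, the atoms run C1, N9, N6, N2, N4, and N4 is bonded back to C1. Two substituents sit on this ring. C1 carries a phenyl ring, joined through one of its carbons. N2 carries a furan ring, a five-membered ring with one oxygen, and the link to N2 runs from a furan carbon that has no bond to that oxygen. N9, N6 and N4 carry no substituent.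

C1-N9 breaks, and this takes N9 off the ring carbon. N2-N6 breaks, and this takes N6 off the nitrogen that bears the furan ring. These two cuts open the ring at two places and release N6 and N9 as a separate molecule, dinitrogen, `[N:9]#[N:6]`, in which N6-N9 is drawn as a triple bond. The other product is an open chain, `[C:1](#[N+:4][N-:2]c1ccoc1)c1ccccc1`: C1-N4 is drawn as a triple bond, N4 bears a positive formal charge and N2 bears a negative one. C1 still bears the phenyl ring, N2 still bears the furan ring, and N2 stays joined to N4 through a ring bond that the drawing leaves in place.

Geometries from B3LYP-D3(BJ)/def2-SVP; on them electronic energies in the gas phase, barriers from the reactant at its lowest located minimum. At M06-2X/def2-TZVP this step's barrier is 46.1 kcal/mol, at ωB97M-V/def2-TZVP 47.5 kcal/mol: a move by +1.4 kcal/mol. Over 171 steps of the class, computed alike, that change has a median of +1.3 kcal/mol; its middle eight tenths run from +0.7 kcal/mol to +1.8 kcal/mol: this step lies inside that span. In eight of ten or more of these steps the class's median, added to the barrier at M06-2X/def2-TZVP, gave the barrier at ωB97M-V/def2-TZVP to within 0.6 kcal/mol: on a next step of the class computed alike allow for that much. For this step too the sum came within the allowance: 47.4 kcal/mol, 0.1 kcal/mol from its barrier at ωB97M-V/def2-TZVP; with nothing added the two barriers lie 1.4 kcal/mol apart; this step is one of the 171 steps counted.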